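`COC(=O)C[C:3]#[N+:6][S-:2].C[Se][CH:5]=[CH2:4]`

If all I change is the group on C3, how much does the barrier move, and what moves with it?

I start with the drawing, as I would before making anything. One member serves as the model: `COC(=O)C[C:3]#[N+:6][S-:2].C[Se][CH:5]=[CH2:4]>>COC(=O)C[C:3]1=[N:6][S:2][C@H:5]([Se]C)[CH2:4]1`. The left-hand partner, `COC(=O)CC#[N+][S-]`, is a nitrile sulfide, a carbon, nitrogen and sulfur chain with a formal plus on nitrogen and a formal minus on sulfur. The other partner, `C=C[Se]C`, is the same in all four reactions: a carbon-carbon double bond with a selenium atom on one end, and a methyl group on that selenium.

Two bonds form. C3-C4 is a new bond, from the chain carbon to the bare methylene end of the double bond. S2-C5 is the other new bond, from sulfur to the carbon that bears selenium. C4-C5 drops to a single bond. C3-N6 is drawn triple on the left and double on the right. The link between nitrogen and sulfur is there on both sides of the arrow, and nothing is drawn as lost. The product, `COC(=O)CC1=NS[C@H]([Se]C)C1`, has a five-membered ring, with the selenium group hanging off the ring.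

Now to what differs. The varied group sits on C3, directly on an atom that takes a new bond. From C3, the path to S2 runs through N6. The alkene partner stays untouched from one member to the next, and so does the ring that closes.

The four starting materials fall into two pairs as drawn. In one pair, C3 is joined to a methylene carbon. That covers the (methoxycarbonyl)methyl member, `COC(=O)C[C:3]#[N+:6][S-:2]`, and the propyl member, `CCC[C:3]#[N+:6][S-:2]`. In the first of these the ester carbon stands on that methylene, two bonds away from C3, and in the second a plain carbon chain carries on. In the other pair, C3 is joined directly to a carbon of a benzene ring. That covers the 2-fluorophenyl member, `Fc1ccccc1[C:3]#[N+:6][S-:2]`, and the 4-chlorophenyl member, `[S-:2][N+:6]#[C:3]c1ccc(Cl)cc1`. Fluorine stands on the ring carbon next to the one bonded to C3, and chlorine stands on the ring carbon directly across from it.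

That gives me some plain questions. Do the two benzene members stand together in barrier, and the two methylene members likewise? Does the ester, two bonds from C3, set its member apart from the propyl one? Does a fluorine right beside the link to C3 count for anything against a chlorine across the ring?

For those I need energies. What follows is electronic energy at ωB97M-V/def2-TZVP on geometries from B3LYP-D3(BJ)/def2-SVP in the gas phase wherever nothing else is named, with each barrier counted from the separated molecules.

Here is the climb for the four reactions: in rising order of the barrier in electronic energy above the separated molecules at ωB97M-V/def2-TZVP//B3LYP-D3(BJ)/def2-SVP in the gas phase: the (methoxycarbonyl)methyl member, 7.6 kcal/mol; the 4-chlorophenyl member, 8.9 kcal/mol, and the propyl member, 8.9 kcal/mol, and the 2-fluorophenyl member, 9.3 kcal/mol, about the same. Across the series the calculation finds a range of 1.7 kcal/mol between the lowest and the highest value of the barrier in electronic energy above the separated molecules at ωB97M-V/def2-TZVP//B3LYP-D3(BJ)/def2-SVP in the gas phase in the series.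

The next quantity to ask about is what each reaction releases overall. Every member ends in the same kind of ring, made from the same alkene, and the group on C3 is the one thing that changes. How does the energy of the whole reaction line up across the four?

In rising order of the reaction energy in electronic energy between the separate, relaxed molecules of the two sides at ωB97M-V/def2-TZVP//B3LYP-D3(BJ)/def2-SVP in the gas phase: the (methoxycarbonyl)methyl member, -55.5 kcal/mol; the 4-chlorophenyl member, -53.8 kcal/mol; the 2-fluorophenyl member, -52.6 kcal/mol; the propyl member, -51.1 kcal/mol.

Next comes the transition state itself. By bond order is meant the Wiberg bond order in the IAO basis, at B3LYP-D3(BJ)/def2-SVP. How far have the two new bonds come by the top of the climb? The transition state is early in all four members.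

Taking the pair with a methylene on C3, for the ester-bearing member C3-C4 has made 31% of its change in bond order at the transition state of the (methoxycarbonyl)methyl member, and S2-C5 has made 19% of its change in bond order. For the propyl member, C3-C4 has made 33% of its change in bond order at the transition state of the propyl member, and S2-C5 has made 22% of its change in bond order.

Turning to the benzene pair, on average the two forming bonds stand at 27% of their change in bond order at the transition state of the 2-fluorophenyl member, and on average the two forming bonds stand at 25% of their change in bond order at the transition state of the 4-chlorophenyl member.

One question remains on the shape of the saddle point: how evenly do the two new bonds share the change? For the benzene pair the calculation has a synchronicity of 0.80 at the transition state of the 2-fluorophenyl member and a synchronicity of 0.79 at the transition state of the 4-chlorophenyl member. For the methylene pair it has a synchronicity of 0.77 at the transition state of the (methoxycarbonyl)methyl member and a synchronicity of 0.79 at the transition state of the propyl member.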